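The bonds to be made and broken are named by the atom labels of the reaction as drawn: `C/[N+:5]([CH2-:1])=[CH:8]/[C:4](C)=[O:3].C[C:10]#[CH:2]>>C[N:5]1[CH2:1][CH:2]=[C:10](C)[C@H:8]1[C:4](C)=[O:3]`. As drawn, from left to right, this step is a 1,3-dipolar cycloaddition of an azomethine ylide to an alkyne. C8-C10 and C1-C2 are the two new bonds on the product side, and no bond between two labelled atoms is gone outright. The ylide on the left is built on a chain of C1, N5 and C8. C1 is a methylene end with the formal negative charge. N5 has the formal positive charge, carries a methyl group and is double-bonded to C8. C8 carries one hydrogen and an acetyl group, whose carbonyl carbon is C4 and whose oxygen is O3. The alkyne on the left is propyne: C2 is the terminal carbon with its hydrogen, C10 carries the methyl group, and C10-C2 is a triple bond. On the right stands one neutral molecule, a five-membered ring of N5, C1, C2, C10 and C8. C10-C2 is a double bond there. The formal charges are gone, and N5 is an amine nitrogen, single-bonded to C8. C8 is drawn as a stereocentre, with hydrogen, N5, C10 and C4 around it. Electronic energies in the gas phase are used throughout; both levels are run on one set of geometries, from B3LYP-D3(BJ)/def2-SVP; a reaction energy is the difference between the separate, relaxed molecules of the two sides. The reaction energy of this step is -60.6 kcal/mol at B3LYP/def2-SVP, -68.1 kcal/mol at B3LYP-D3(BJ)/def2-SVP, a shift of -7.5 kcal/mol. In this class, with 482 steps counted, the shift has a median of -7.4 kcal/mol, eight of ten from -9.2 kcal/mol to -6.0 kcal/mol; this step, one of those counted, lies inside that span. On a further step of the class, its reaction energy at B3LYP/def2-SVP less 7.4 kcal/mol stands for the one at B3LYP-D3(BJ)/def2-SVP, usually to within 1.8 kcal/mol, as far as that span reaches from the median; what the margin covers is the shift's spread among the counted steps, not the error of either level. For this step the rule yields -60.6 kcal/mol less 7.4 kcal/mol, that is -68.0 kcal/mol, against -68.1 kcal/mol at B3LYP-D3(BJ)/def2-SVP; the difference, 0.1 kcal/mol, is inside the margin.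

How often such an estimate holds was counted on some computed cases of the class; for further cases it may hold less often.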